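`O=c1o[cH:5][cH:1][cH:6][cH:7]1.C[C:2](C)=[CH:9]C=O>>C[C:2]1(C)[C@H:5]2OC(=O)[C@H:7]([CH:6]=[CH:1]2)[C@@H:9]1C=O`

`O=c1o[cH:5][cH:1][cH:6][cH:7]1.C[C:2](C)=[CH:9]Cl>>C[C:2]1(C)[C@@H:5]2OC(=O)[C@@H:7]([CH:6]=[CH:1]2)[C@H:9]1Cl`

Read from left to right, both reactions drawn here are of one class: each is a Diels-Alder reaction of a 2-pyrone with an alkene.

Both the formyl member and the chloro member start from the same pyrone. This molecule is a six-membered ring that holds one ring oxygen with a carbonyl carbon next to it, a cyclic ester with two ring double bonds. Its other four ring carbons run in the order C5, C1, C6, C7: C5 carries the ring oxygen, C7 carries the carbonyl carbon, and the double bonds are C1-C5 and C7-C6. The partner in each member is an alkene with the double bond C9-C2, and C2 carries two methyl groups in both. In both reactions two bonds form, C7-C9 and C5-C2, and no bond breaks. C1-C5, C7-C6 and C9-C2 each drop to a single bond, and C6-C1 rises to a double bond. The one group that is changed sits on C9, an atom that gains a bond: the formyl member has a formyl group there, the chloro member a chlorine atom, and C9 keeps its hydrogen in each. Each product is a bridged bicyclic lactone with bridgeheads C5 and C7, joined by three two-atom bridges: the ester oxygen with the carbonyl carbon, C1 with C6, and C2 with C9.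

Both members' barriers are counted from the separated molecules; the barriers are given in electronic energy, all of them at B3LYP-D3(BJ)/def2-SVP; the geometries come from the gas phase for both media; gaps of 1.0 kcal/mol or less are left uncalled. For the formyl member the barrier in the gas phase is 16.7 kcal/mol, for the chloro member it is 19.9 kcal/mol; the gap is 3.2 kcal/mol, and the lower barrier is the formyl member's. The barriers in a conductor-like polarizable continuum model of toluene are 17.2 kcal/mol for the formyl member and 20.4 kcal/mol for the chloro member: the two lie 3.2 kcal/mol apart, and the formyl member has the lower barrier. From the gas phase to the conductor-like model of toluene the formyl member's barrier moves by +0.5 kcal/mol and the chloro member's by +0.5 kcal/mol; the gap, the chloro member's barrier less the formyl member's, stays at +3.2 kcal/mol: unchanged to the tenth. Among 183 counted pairs that 132 reactions of the class form, by size, the median move is 0.3 kcal/mol for a barrier and 0.3 kcal/mol for a gap, and eight gaps of ten move by 0.6 kcal/mol or less; of the 132 pairs whose gap is called in the gas phase, the order in the conductor-like model of toluene is the same in 124, the reverse in none and too close to call in 8; this pair is one of those counted. When a further pair of the class is taken up, the gap in the conductor-like model of toluene is estimated as the gap in the gas phase, plus or minus 0.6 kcal/mol in eight cases of ten; a barrier's own median move, 0.3 kcal/mol, does not exceed a gap's 0.3 kcal/mol; these numbers are on the change of medium alone, not on how true the continuum model is. The gap of this pair moves by 0.0 kcal/mol, which lies within the 0.6 kcal/mol that covers eight cases of ten; and the order stands: the lower barrier is the formyl member's in the gas phase and in the conductor-like model of toluene.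

How often such an estimate holds was counted on some computed cases of the class; for further cases it may hold less often.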